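Which bonds have to be made and which broken, by atom label, in `C[C:9](=[O:1])[C:2](C1CCCC1)=[C:4]=[O:6].C[C:10]#[CH:8]>>C[c:9]1[o:1][cH:8][c:10](C)[c:4](=[O:6])[c:2]1C1CCCC1`?

As drawn, from left to right, this step is a [4+2] cycloaddition of an alpha-oxoketene with an alkyne to a 4H-pyran-4-one.

Two bonds form: O1-C8 and C4-C10. No atom leaves its partner and no bond is lost outright; the remaining changes lie in the multiplicity of bonds already present.

What are the two molecules on the left? One is a ketene: C2 is doubly bonded to C4, and C4 is doubly bonded to O6. C2 also carries a cyclopentyl group and the acetyl carbon C9, which bears O1 and a methyl group. The other is propyne, with the triple bond C8-C10; C8 is the terminal carbon and bears a hydrogen, and C10 bears a methyl group.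

What stands on the right? A single molecule, a six-membered ring with one oxygen atom in it and a carbonyl group outside it. From O1 the ring runs through C8, C10, C4, C2 and C9 back to O1.

What becomes of the multiple bonds? O1-C9 drops to a single bond, and C2-C4 drops to a single bond. C9-C2 rises to a double bond. C8-C10, triple in propyne, is a double bond in the product.

Which ends meet? The new O1-C8 bond joins the acetyl oxygen to the hydrogen-bearing end of the alkyne, and the new C4-C10 bond joins the carbonyl carbon of the ketene to the methyl-bearing end.

The comparison is of electronic energies in the gas phase; both levels are run on one set of geometries, from B3LYP-D3(BJ)/def2-SVP; a reaction energy is the difference between the separate, relaxed molecules of the two sides.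

At B3LYP-D3(BJ)/def2-SVP this step's reaction energy is -63.5 kcal/mol; at ωB97M-V/def2-TZVP it is -57.1 kcal/mol; that is a shift of +6.4 kcal/mol.

For this class (277 counted steps), the same change of level shifts the reaction energy by +6.0 kcal/mol in the median, by +4.5 kcal/mol to +7.2 kcal/mol in eight of ten; this step, one of those counted, lies inside that span.

For a further step of this class, the class's rule gives that step's reaction energy at ωB97M-V/def2-TZVP as the one at B3LYP-D3(BJ)/def2-SVP plus 6.0 kcal/mol, allowing 1.5 kcal/mol, that span's farthest reach from its median; the margin is on the shift between the two levels alone, not on how accurate either level is.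

Worked on this step, -63.5 kcal/mol plus 6.0 kcal/mol makes -57.5 kcal/mol, against -57.1 kcal/mol at ωB97M-V/def2-TZVP, a gap of 0.4 kcal/mol, inside the margin.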